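The discussion starts at the reactant end of the path, with an azide and an alkyne as two separate molecules; the step, labelled atom by atom, is `C[N:1]=[N+:8]=[N-:4].FC(F)[C:2]#[CH:9]>>C[n:1]1[n:8][n:4][c:2](C(F)F)[cH:9]1`. As drawn, from left to right, this step is a 1,3-dipolar cycloaddition of an azide to an alkyne. The azide is a chain of three nitrogen atoms. N1 carries the methyl group and is double-bonded to N8, N8 bears the formal positive charge and is double-bonded to N4, and N4 bears the formal negative charge. The alkyne has its triple bond between C2 and C9: C2 carries the difluoromethyl group, and C9 carries a hydrogen. In the drawn product N1 is joined to C9 and N4 is joined to C2, so a ring of five atoms closes, running N1, N8, N4, C2, C9. Two bonds form, N1-C9 and N4-C2, and the drawing shows none breaking. N1-N8, N8-N4 and C9-C2 stand in the new ring as ring bonds. The methyl group stays on N1, the difluoromethyl group stays on C2 and the hydrogen stays on C9, so the hydrogen-bearing carbon is the ring neighbour of the methyl-bearing nitrogen.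

Two kinds of quantity carry the account from here on: the state of the two new bonds and the energy of the system. Bond orders are Wiberg bond orders in the IAO basis and charges are IAO charges. What follows is electronic energy at B3LYP-D3(BJ)/def2-SVP in the gas phase, with each barrier counted from the complex of the two partners, wherever nothing else is named. The pairs of atoms to watch are N1 with C9 and N4 with C2. 1% of the way along the stretch of the path in which the bonds change, the electronic energy at B3LYP-D3(BJ)/def2-SVP in the gas phase lies 11.6 kcal/mol above the complex of the two partners; N1-C9 measures 2.46 Å (bond order 0.08), N4-C2 measures 2.58 Å (0.06).

Where on the path does the transition state lie? 31% of the stretch of the path in which the bonds change lies before the transition state. At the transition state the two forming bonds stand, on average, at 21% of their change in bond order; under 40% counts as early and over 60% as late, so it is early; the per cent of the stretch measures something else, the place on the way. How high does that transition state stand? The calculation gives a 17.8 kcal/mol barrier at B3LYP-D3(BJ)/def2-SVP in the gas phase, in electronic energy, above the complex of the two partners, and beside it stands a 20.8 kcal/mol barrier at ωB97M-V/def2-TZVP//B3LYP-D3(BJ)/def2-SVP in the gas phase, in electronic energy, above the complex of the two partners.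

Do N1-C9 and N4-C2 change together, or does one run ahead of the other? Along the path N1-C9 and N4-C2 change together. Bond by bond, N1-C9 is half changed at 55% of the stretch of the path in which the bonds change, and N4-C2 is half changed at 57% of that stretch. And at the transition state itself, which of the two has come further? N1-C9 and N4-C2 are about equally far along at the transition state. The path has a single stage.

The atoms to look at once more are N1, C9, N4 and C2. 98% of the way along the stretch of the path in which the bonds change, the electronic energy at B3LYP-D3(BJ)/def2-SVP in the gas phase lies 55.6 kcal/mol below the complex of the two partners; N1-C9 measures 1.43 Å (bond order 1.21), N4-C2 measures 1.41 Å (1.26). The point at 98% of that stretch is not the path's end: its energy stands 18.4 kcal/mol above the minimum at the product end of the path. Across the step as a whole, the computed result is a -74.0 kcal/mol reaction energy at B3LYP-D3(BJ)/def2-SVP in the gas phase, in electronic energy, between the minima at the two ends of the path.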